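`C[C:1](=[CH2:8])[CH:4]=[O:6].C1C[CH:2]=[CH:7]O1`

The ring of atoms in which the bonds change has six members at the saddle point of this step, C8, C1, C4 and O6 from one molecule and C7 and C2 from the other: `C[C:1](=[CH2:8])[CH:4]=[O:6].C1C[CH:2]=[CH:7]O1>>C[C:1]1=[CH:4][O:6][C@@H:2]2CCO[C@@H:7]2[CH2:8]1`. The step drawn here, read from left to right, is a hetero-Diels-Alder reaction of a heterodiene with an alkene.

The heterodiene is `[CH2:8]=[C:1](C)[CH:4]=[O:6]`, methacrolein. Its four reacting atoms run in a chain. C8 is the methylene end of the carbon-carbon double bond, C1 is the inner carbon of that double bond, C4 is the aldehyde carbon and O6 is the aldehyde oxygen. C1 carries a methyl group, the one carbon substituent on this chain. C4 carries one hydrogen and C8 carries two.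

The alkene is `[CH:2]1=[CH:7]OCC1`, a dihydrofuran: a five-membered ring with one oxygen in it. The double bond of that ring joins C7 and C2, and each of these carbons carries one hydrogen. C7 is bonded directly to the ring oxygen. C2 is bonded to a ring methylene group, and a second ring methylene group links that one to the ring oxygen. The ring is a cyclic enol ether.

Now the bond changes. Two bonds form between the molecules. C8-C7 is a new bond from the methylene end of the heterodiene to the carbon that carries the ring oxygen. O6-C2 is a new bond from the aldehyde oxygen to the other alkene carbon. C8-C1 drops to a single bond. C4-O6 drops to a single bond. C7-C2 drops to a single bond. C1-C4 rises to a double bond.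

The product is `C[C:1]1=[CH:4][O:6][C@@H:2]2CCO[C@@H:7]2[CH2:8]1`. Its new ring has six members, C1, C4, O6, C2, C7 and C8, and it shares the C7-C2 edge with the old five-membered ring, which is now saturated. The methyl group stays on C1, and the one carbon-carbon double bond of the product joins C1 and C4. O6 stands on C4, so the new ring is an enol ether too. C2 and C7 are both stereocentres in the product, each drawn with a defined configuration, and each bears one oxygen. The path runs through the endo saddle point.

How far a bond has come means the share that it has made of its change in Wiberg bond order between the path's two ends; energies are electronic, at B3LYP-D3(BJ)/def2-SVP, in the gas phase, counted from the complex of the two partners. The step has a barrier of 26.0 kcal/mol and a reaction energy of -24.2 kcal/mol. The saddle point in numbers: C8-C7 2.03 Å (bond order 0.46) and O6-C2 2.19 Å (bond order 0.28). At the saddle point the two forming bonds have come 38% of their way on the mean; its class, 165 steps computed alike, has a median of 35%, with eight of ten from 28% to 42%: this step lies inside that span. Cut in two at their median reaction energy, -29.0 kcal/mol, these steps part so: the more downhill half has its saddle points at a median of 30%, the other half at 39%: in this class the bonds have come less far at the saddle points of the more downhill steps; this step is of the less downhill half. Three classes computed alike, in the order of their median reaction energies, each with that median and with the median of how far the bonds have come at its saddle points: a 1,3-dipolar cycloaddition of an azomethine imine to an alkene, 120 steps: -37.5 kcal/mol, 31%; this step's class, 165 steps: -29.0 kcal/mol, 35%; a four-electron ring opening of a 1-azetine, 284 steps: -6.2 kcal/mol, 46%. In 63 of every 100 steps of this step's class the bond that stands in C8-C7's place is further along at the saddle point than the one in O6-C2's, in 0 the other way round; in 37 the two are level or no call can be made; in this step C8-C7 is the further along. Eight of ten or more of the steps of this step's class keep within 7 points of its median; allow for as much on a next step of the class; less far the more downhill that next step is.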